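How high is the barrier for this amide to turn over? We go to the board and draw it: `c1([cH:2][c:1]([C:3](=[O:4])[NH:5][c:7]2cc(cc(c2)Oc2ccc3nc(NC(=O)C4CC4)nn3c2)C)n(C)n1)C`. A dimethylpyrazole ring carries the carbonyl carbon C3, and N5 links that carbon to a methylated benzene ring through C7. The motion is a turn about the carbon-nitrogen bond in an N-aryl amide. We mark C3-N5 as the moving part. The side of O4 is held by C7 in the form it leaves and by H5 in the form it reaches. The source of the geometries and energies is a neural network potential, OrbMol v2.

The forecaster took the moving bond for an amide link whose partial double bond character set the barrier, and read the start as the usual extended anilide, with the aryl ring near the oxygen and H5 pointing away. The end looked like the crowded folded form, with the aryl ring opposite O4 and beside the pyrazole, though face-to-face attraction between those rings seemed likely to recover part of the cost. At the saddle the nitrogen lone pair had to leave conjugation with the carbonyl, which cost most of the amide resonance. That loss looked cheaper than in a simple alkyl amide, since the aryl ring could take up the lone pair and the electron-rich pyrazole had already weakened the resonance at the start. The forecaster also pictured a pyramidal nitrogen at the saddle, and saw nothing around the gas-phase molecule to support a polar ground state. The axis was expected to stretch toward a single bond.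

Now we put the calculation on the board. Numbers mean gas-phase electronic energy, measured from the starting minimum. The climb comes to a barrier of 13.6 kcal/mol. The path was traced from one initial conformer. Counted from the start, the final form is 3.0 kcal/mol higher, and we write down a return barrier of 10.6 kcal/mol. The guess of 15.5 kcal/mol for the barrier came out 1.9 kcal/mol too high. The guess for the end minus the start, 3.5 kcal/mol, turned out 0.5 kcal/mol too high.

Next we look at the geometry. C3-N5 goes from 1.37 Å through 1.44 Å at the saddle to 1.37 Å. The guess for the axis at the transition state, 1.43 Å, ended up 0.01 Å too short. The total of the bond angles around N5 reads about 340° at the saddle, against 360° in the form it leaves and 359° in the form it reaches. In the form it leaves C3-O4 is 1.22 Å, at the transition state 1.21 Å, in the form it reaches 1.22 Å. In the form it leaves the dihedral angle O4-C3-N5-H5 is about 175°, at the saddle point 70°, in the form it reaches about 5°. The torsion angle O4-C3-N5-C7 passes from about 0° in the form it leaves to -61° in the transition state and to about -160° in the form it reaches. At the transition state C7 and H5 straddle the carbonyl plane and lean toward O4. Only one of the two ways over the top was followed.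

We then follow the groups on either side. A turn about C7-N5 comes with the motion. The group joined through C3-C1 turns as well. C3-C1 is 1.48 Å in the form it leaves, 1.46 Å in the transition structure and 1.48 Å in the form it reaches. At the transition state the tilt about C3-C1, counted from flat, comes to about 5°; it is about 20° in the form it leaves and about 30° in the form it reaches. The potential approximates ωB97M-V with def2-TZVPD.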